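`Fc1cc(F)cc(/[N:6]=[CH:5]/[C:7]2=[C:1]([CH3:4])CCC2)c1>>Fc1cc(F)cc([NH:6]/[CH:5]=[C:7]2/CCC[C:1]2=[CH2:4])c1`

`C1CC(/[N:6]=[CH:5]/[C:7]2=[C:1]([CH3:4])CCC2)C1>>C1CC([NH:6]/[CH:5]=[C:7]2/CCC[C:1]2=[CH2:4])C1`

One class holds both reactions shown: taken from left to right as drawn, either one is a [1,5] sigmatropic shift of hydrogen from a methyl group, cis to the imine carbon and facing the lone pair of nitrogen, to the nitrogen of a 1-azadiene, giving a dienamine.

Both reactions share one frame and one set of named atoms: a five-membered carbocycle whose ring atoms C1 and C7 are the two that carry the reacting chain. On the left-hand side of each reaction stands an imine whose carbon C5 sits on the ring carbon C7, with the methyl carbon C4 on the adjacent ring carbon C1. On the right-hand side stands the dienamine, in which N6 bears the former H4 and C4 is a terminal methylene carbon on C1. The right-hand side has one new bond, H4-N6, and H4-C4 is lost. C4-C1 and C7-C5 are single bonds on the left-hand side and double bonds on the right-hand side. C1-C7 and C5-N6 are double bonds on the left-hand side and single bonds on the right-hand side. These changes are the same in the 3,5-difluorophenyl member and the cyclobutyl member. The one group that is changed is the substituent on N6: a 3,5-difluorophenyl ring in the 3,5-difluorophenyl member, a cyclobutyl ring in the cyclobutyl member. On both sides of each reaction this group stands directly on N6, an atom whose bonds change, and is attached there through one of its ring carbons. The two fluorine atoms of the 3,5-difluorophenyl member stand further off, each on a ring carbon meta to that attachment point.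

For both members the reaction energy is taken between the reactant and the product, each at its lowest located minimum, right-hand side less left-hand side; the four reaction energies are electronic energies, computed for the gas phase; two reaction energies within 1.0 kcal/mol of each other are too close to call; otherwise the more negative one is named as the lower; reactants and products keep the structures optimised at B3LYP-D3(BJ)/def2-SVP, at whichever level their energy is computed.

The 3,5-difluorophenyl member has a reaction energy of 5.4 kcal/mol at B3LYP/def2-SVP, the cyclobutyl member one of 7.7 kcal/mol; the 3,5-difluorophenyl member's reaction energy is the lower of the two, by 2.3 kcal/mol.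

For the reaction energy at B3LYP-D3(BJ)/def2-SVP the calculation returns 4.5 kcal/mol for the 3,5-difluorophenyl member and 6.7 kcal/mol for the cyclobutyl member: a difference of 2.2 kcal/mol, and the 3,5-difluorophenyl member lies lower.

The difference, the cyclobutyl member's reaction energy less the 3,5-difluorophenyl member's, is itself a reaction energy: that of a formal exchange, the cyclobutyl member's reaction run forwards and the 3,5-difluorophenyl member's run backwards.

From B3LYP/def2-SVP to B3LYP-D3(BJ)/def2-SVP, -0.9 kcal/mol is the shift of the 3,5-difluorophenyl member's reaction energy and -1.0 kcal/mol that of the cyclobutyl member's; with its sign, the difference is +2.3 kcal/mol before and +2.2 kcal/mol after the change, 0.1 kcal/mol apart.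

In this class, where 163 pairs of 135 reactions are counted, signs aside, the median is 0.5 kcal/mol for a reaction energy's shift and 0.3 kcal/mol for a difference's change, and 1.1 kcal/mol bounds the change in eight pairs out of ten; for the 123 pairs that can be ranked at B3LYP/def2-SVP, the ranking at B3LYP-D3(BJ)/def2-SVP is the same in 104, reversed in none and too close to call in 19; this pair was itself counted for the class.

For a pair of the class that was not counted, carry the difference at B3LYP/def2-SVP over unchanged; eight times out of ten the difference at B3LYP-D3(BJ)/def2-SVP lies within 1.1 kcal/mol of that; the ranking is kept in 104 of 123 ranked pairs; single reaction energies are shifted more, but less than twice as much: 0.5 kcal/mol against 0.3 kcal/mol in the median; what is measured is the change of level, not the error of either level.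

In this pair the difference changes by 0.1 kcal/mol, within the rule's 1.1 kcal/mol; at B3LYP/def2-SVP as at B3LYP-D3(BJ)/def2-SVP, the lower reaction energy belongs to the 3,5-difluorophenyl member.

How often such an estimate holds was counted on some computed cases of the class; for further cases it may hold less often.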